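Question: for the ring closure `C/[CH:7]=[C:6](C)/[N:4]=[C:3](/N)O>>C[CH:7]1[N:4]2[C:3](N)(O)[C:6]21C`, how high is the barrier at each level applied to the optimised structures, and what does each give for the reaction energy?

At the saddle point the reacting atoms C3, N4, C6 and C7 form a ring of four atoms, and every bond that changes lies among them. In the reactant `C/[CH:7]=[C:6](C)/[N:4]=[C:3](/N)O` these atoms make an open chain. C7 is doubly bonded to C6, C6 is singly bonded to N4, and N4 is doubly bonded to C3, the carbon that carries the amino and the hydroxyl group. C6 and C7 each carry a methyl group. In the product `C[CH:7]1[N:4]2[C:3](N)(O)[C:6]21C` two new bonds are drawn: C3-C6 forms and C7-N4 forms. C6-C7 drops to a single bond, and C3-N4 drops to a single bond as well. The bond between N4 and C6 stays as it was and is shared by the two three-membered rings of the bicyclic product.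

What does it cost to reach this saddle point, and where does the product lie relative to the reactant? A convention comes before any energy: what follows is electronic energy at B3LYP-D3(BJ)/def2-SVP in the gas phase wherever nothing else is named, with each barrier counted from the minimum at the reactant end of the path. At the level of the geometries the climb comes out as a 73.1 kcal/mol barrier in electronic energy above the minimum at the reactant end of the path at B3LYP-D3(BJ)/def2-SVP in the gas phase. For the whole step the same level has a reaction energy of 36.8 kcal/mol in electronic energy between the minima at the two ends of the path at B3LYP-D3(BJ)/def2-SVP in the gas phase.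

What remains when the dispersion term is left out? The single points then yield a 74.0 kcal/mol barrier in electronic energy above the minimum at the reactant end of the path at B3LYP/def2-SVP//B3LYP-D3(BJ)/def2-SVP in the gas phase. As for the term itself, at B3LYP-D3(BJ)/def2-SVP, in electronic energy, the D3(BJ) dispersion term moves the barrier, counted from the minimum at the reactant end of the path, by 0.9 kcal/mol, which counts as about the same. The product end of the path comes with a reaction energy of 37.2 kcal/mol in electronic energy between the minima at the two ends of the path at B3LYP/def2-SVP//B3LYP-D3(BJ)/def2-SVP in the gas phase.

Which values do the two other levels give? The next one in the series assigns the step a 70.8 kcal/mol barrier in electronic energy above the minimum at the reactant end of the path at M06-2X/def2-TZVP//B3LYP-D3(BJ)/def2-SVP in the gas phase. For the shift, set against B3LYP-D3(BJ)/def2-SVP, M06-2X/def2-TZVP//B3LYP-D3(BJ)/def2-SVP lowers the barrier, counted from the minimum at the reactant end of the path, by 2.4 kcal/mol, both in electronic energy in the gas phase. Its value for the whole step is a reaction energy of 28.7 kcal/mol in electronic energy between the minima at the two ends of the path at M06-2X/def2-TZVP//B3LYP-D3(BJ)/def2-SVP in the gas phase.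

The remaining level finds a 70.5 kcal/mol barrier in electronic energy above the minimum at the reactant end of the path at ωB97M-V/def2-TZVP//B3LYP-D3(BJ)/def2-SVP in the gas phase. Beside it stands a reaction energy of 30.3 kcal/mol in electronic energy between the minima at the two ends of the path at ωB97M-V/def2-TZVP//B3LYP-D3(BJ)/def2-SVP in the gas phase. In this case, set against B3LYP-D3(BJ)/def2-SVP, ωB97M-V/def2-TZVP//B3LYP-D3(BJ)/def2-SVP lowers the barrier, counted from the minimum at the reactant end of the path, by 2.6 kcal/mol, both in electronic energy in the gas phase.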